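Reading the groups off the drawing: `CN1[CH2:5][CH:3]=[C:9](c2cccc([N+](=O)[O-])c2)[CH2:1]1>>Cn1[cH:5][cH:3][c:9](-c2cccc([N+](=O)[O-])c2)[cH:1]1.[H][H]`. C9 bears the aryl group, a benzene ring with a nitro group meta to the point of attachment. C9 is one carbon of the alkene in the reactant, and C3, the other alkene carbon, carries a plain hydrogen. The ring nitrogen bears a methyl group and stands between C5 and C1, so each of these two methylene carbons has that nitrogen as one neighbour. The other neighbour differs: C5 is joined to C3, and C1 is joined to C9. The aryl group therefore sits on an atom next to C1, while the carbon next to C5 bears hydrogen alone. The nitro group is drawn with its formal charges, plus on its nitrogen and minus on one oxygen.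

The ring of the reactant has five atoms, one nitrogen and four carbons, and one carbon-carbon double bond. On the right of the arrow stand two molecules: a pyrrole with the methyl group on its nitrogen and the aryl group on its ring, and dihydrogen.

As drawn, from left to right, this step is a loss of dihydrogen from a five-membered ring (a 1,4-elimination across the ring).

Now the account of the bonds. H5 sits on C5 and H1 sits on C1, the two ring carbons bonded to the nitrogen. H5-C5 breaks. C1-H1 breaks. H5-H1 forms. That makes two bonds that break and one that forms, all in the same step. Each methylene carbon keeps its second hydrogen, so C5 and C1 each carry one hydrogen in the pyrrole.

The ring bonds change as well. C5-C3 rises to a double bond. C9-C1 rises to a double bond. C3-C9 drops to a single bond. The product ring is thus drawn with two double bonds joined by the single bond between C3 and C9, and with the nitrogen closing the ring between C5 and C1. The two hydrogens leave as one molecule, and the pyrrole keeps its methyl and aryl groups.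

Counted from the minimum at the reactant end of the path, the energies are electronic, at B3LYP-D3(BJ)/def2-SVP in the gas phase; how far a bond has come is measured by the share made of its change in Wiberg bond order from end to end of the path. 45.6 kcal/mol is the barrier, +2.3 kcal/mol the reaction energy. At the saddle point H5-H1 measures 1.12 Å (bond order 0.39), H5-C5 measures 1.51 Å (bond order 0.47) and C1-H1 measures 1.49 Å (bond order 0.49). On the mean the three forming and breaking bonds have come 45% of their way at the saddle point; the 128 steps of its class computed alike show a median of 47%, eight of ten between 45% and 55%: this step lies at the lower edge of that span, within a point of its end. Up to a reaction energy of +10.1 kcal/mol, their median, these steps make up the less uphill half, with saddle points at a median of 45%; the other half at 48%: in this class the bonds have come less far at the saddle points of the less uphill steps; this step is of the less uphill half. Three classes computed alike, in the order of their median reaction energies, each with that median and with the median of how far the bonds have come at its saddle points: 274 steps of the kind a retro-Diels-Alder loss of dinitrogen from a 3,6-dihydropyridazine to a diene: -31.5 kcal/mol, 38%; 434 steps of the kind a 1,3-dipolar cycloaddition of an azide to an alkene: -21.0 kcal/mol, 35%; this step's own class, 128 steps: +10.1 kcal/mol, 47%. Eight of ten or more of the steps of this step's class keep within 8 points of its median; allow for as much on a next step of the class; less far the less uphill that next step is.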